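Which bonds have to be made and broken in `CC(Cl)=[C:2]=[O:1].CC[C:6](C)=[C:5]=O>>CC[C@@:6]1(C)/[C:2](=C(/C)Cl)[O:1][C:5]1=O`? As drawn, from left to right, this step is a [2+2] cycloaddition of two ketenes to a 4-alkylidene beta-lactone (the diketene type).

C6-C2 forms, and C5-O1 forms: two new bonds. Nothing is broken outright. C6-C5 drops to a single bond, and C2-O1 drops to a single bond.

The molecule on the left of the plus sign is a ketene labelled at its carbon-oxygen end: C2 is the ketene carbon and O1 its oxygen. The carbon double-bonded to C2 has no label and carries a methyl group and a chlorine, and that double bond stands on both sides of the arrow. The molecule on the right of the plus sign is also a ketene, labelled at its carbon-carbon end: C5 is the ketene carbon, and C6 is the carbon at the other end, carrying an ethyl group and a methyl group. The oxygen on C5 has no label and keeps its double bond to C5. The chlorine-bearing ketene reacts through its carbon-oxygen double bond, the ethyl-bearing ketene through its carbon-carbon double bond.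

New in the product is a four-membered ring of C6, C2, O1 and C5. C2 now bears the ring's exocyclic double bond to the carbon with the methyl group and the chlorine, and C5 is now the lactone carbonyl carbon. C6 now bears four different groups, and the product is drawn with one configuration at C6 and one geometry at the exocyclic double bond.

Geometries from B3LYP-D3(BJ)/def2-SVP; on them electronic energies in the gas phase, barriers from the separated molecules. 11.8 kcal/mol at B3LYP-D3(BJ)/def2-SVP, 14.4 kcal/mol at ωB97M-V/def2-TZVP: this step's barrier moves by +2.6 kcal/mol between the two. The class's own record, 266 steps computed alike: a median move of +2.4 kcal/mol, eight of ten from +0.7 kcal/mol to +3.4 kcal/mol: this step lies inside that span. A next step of this class computed alike: its barrier at B3LYP-D3(BJ)/def2-SVP plus the class's median, give or take 1.7 kcal/mol, is what to expect at ωB97M-V/def2-TZVP: it held in eight of ten or more of these steps. This step's own sum, 14.2 kcal/mol, misses its barrier at ωB97M-V/def2-TZVP by 0.2 kcal/mol: within the allowance.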